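The ring of atoms in which the bonds change is read from the reaction as drawn: `Fc1cccc([C:9]#[N+:3][O-:6])c1.CS[CH:5]=[CH2:2]>>CS[C@H:5]1[C:9](c2cccc(F)c2)=[N:3][O:6][CH2:2]1`.

The step drawn here, read from left to right, is a 1,3-dipolar cycloaddition of a nitrile oxide to an alkene.

Which atoms belong to that ring? At the saddle point the reacting atoms form a ring of five atoms. Taken in order round the ring, they are C9, N3, O6, C2 and C5, and C5 closes back onto C9.

Which molecule brings C9, N3 and O6? It is the nitrile oxide `[O-:6][N+:3]#[C:9]c1cccc(F)c1`. C9 is attached to a benzene ring, and a fluorine stands meta to that point of attachment. C9 has a triple bond to N3. N3 carries a formal positive charge, and O6, attached to N3, carries a formal negative charge.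

Which molecule brings C2 and C5? It is methyl vinyl sulfide, `[CH2:2]=[CH:5]SC`, in which a double bond joins C5 and C2. C5 bears one hydrogen and the sulfur atom, and the sulfur bears a methyl group. C2 is a methylene end with two hydrogens.

Which bonds change? Two bonds form. The new bond C9-C5 joins the carbon of the nitrile oxide to the sulfur-bearing carbon of the alkene, and the new bond O6-C2 joins the oxygen to the methylene end. C9-N3 drops to a double bond, and C5-C2 drops to a single bond.

What is new in the product? In `CS[C@@H:5]1[CH2:2][O:6][N:3]=[C:9]1c1cccc(F)c1` a five-membered ring of three carbons, one nitrogen and one oxygen has appeared, and no atom carries a formal charge. C9 now bears the fluorophenyl ring and C5, C5 now bears the methylthio group and one hydrogen, and C2 now bears O6 and its two hydrogens.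

B3LYP-D3(BJ)/def2-SVP for energies, geometries and harmonic frequencies alike, ideal gases at 298.15 K and 1 atm each; in this class two molecules meet at the saddle point, and barriers count from the separated molecules. A Gibbs free energy of activation adds to the electronic barrier the changes in zero-point energy, thermal enthalpy and, times minus the temperature, entropy. This reaction's barrier: 11.2 kcal/mol in electronic energy, 24.1 kcal/mol in free energy; the correction is +12.9 kcal/mol. By itself the entropy term is +12.6 kcal/mol: two molecules that moved freely are one unit at the saddle point, and that motion is now vibration. 1,460 reactions counted for the class: a median correction of +13.2 kcal/mol, four in five between +11.6 kcal/mol and +14.5 kcal/mol; here it lies inside that range. Adding 13.2 kcal/mol to the electronic barrier of each of these reactions gave the one in free energy to within 1.6 kcal/mol in at least four cases in five: the margin to keep. 11.2 kcal/mol plus 13.2 kcal/mol makes 24.4 kcal/mol; computed: 24.1 kcal/mol; the gap, 0.3 kcal/mol, lies inside the margin.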